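A: The forecaster saw the structures, the bonds that change, the level and the medium. It saw no number of the calculation. The reaction as drawn is `[c:6]1(OC)c(-c2cc(OC)ccc2)cc(C(Nc2c(c3c(oc2)cc(O)cc3)=O)=O)[cH:8][cH:7]1.[CH3:1]>>O=C(Nc1coc2c(ccc(O)c2)c1=O)C1=CC(=[C:6]([C@@H:7]([CH:8]1)[CH3:1])OC)c1cccc(c1)OC`

The step is an attack of a small carbon radical at a ring carbon of a six-membered aromatic ring.

B: Which atoms matter?

A: C1 is the methyl carbon. C7 is a ring carbon bearing hydrogen, flanked by C8 and by C6, and C6 carries a methoxy group. The C7-C1 bond forms.

B: What did the forecaster make of the substituents?

A: The forecaster reasoned that the methoxy group on C6 would offer slight stabilisation. It judged that the amide carbonyl and the aryl group would contribute little. The forecaster reasoned that the methyl radical was nearly neutral in polarity, so these effects should be slight.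

B: Where would the main cost lie, then?

A: The forecaster expected the main cost to be the partial loss of aromatic character. It expected a barrier close to that of methyl addition to benzene, with a small increase from zero-point effects. It also expected an entropy penalty, because the methyl radical should lose translational and rotational freedom.

B: And the geometry?

A: The forecaster expected a mildly exothermic step, so the transition state should be somewhat early. The forming C7-C1 bond should stay long.

B: Let us have the calculation. What do the energies refer to?

A: Numbers mean gas-phase free energy (298 K and 1 atm, low modes after Grimme), counted from the separate molecules. OrbMol v2 (a neural network potential) provided the energies and structures.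

B: How high is the climb?

A: The computation returns a barrier of 20.9 kcal/mol. The blind forecast of 18.5 kcal/mol for the barrier ended up 2.4 kcal/mol too low. A single starting conformer lies behind the barrier.

B: What of the balance between the two sides?

A: The step comes out at a reaction energy of -0.4 kcal/mol, between the isolated, relaxed molecules of the two sides.

B: Now the ring. What do the two bonds at C7 look like?

A: The substrate side has C8-C7 measuring 1.39 Å at the start of the path and a C7-C6 distance of 1.39 Å in the path's first minimum. The saddle point shows C8-C7 at 1.41 Å at the saddle and a C7-C6 distance of 1.42 Å at the saddle. The radical formed in the step has C8-C7 at 1.50 Å at the product end of the path and a C7-C6 distance of 1.50 Å at the product end.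

B: And the new bond?

A: In the optimised structure it comes to a C7-C1 distance of 1.55 Å at the product end. The saddle point shows C7-C1 measuring 2.16 Å in the transition structure. The forecast of 2.27 Å for C7-C1 came out 0.11 Å too long. The potential imitates ωB97M-V with def2-TZVPD. A correction fitted to DFT on steps of this kind raised the energy of the separated reactants by four tenths of a kcal/mol.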